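A: Start with the neighbours of each moving bond. Here is `[cH:8]1[c:7](-[c:4]2[n:2](-[c:9]3[c:3](cc(c[cH:5]3)F)[CH3:1])[n:10]c(NC(=O)C(C)(C)NC(C3(C(F)(F)F)CC3)=O)n2)ccc(c1)F`, molecule A, in which N2-C9 joins a triazole ring to a fluorine-bearing benzene ring.
B: Next to the axis of molecule A, C3 bears a methyl group, C5 bears a hydrogen, C4 bears an aryl ring and N10 is bare.
A: And here is `N/C(=N/[H])N/N=[CH:17]/[c:19]1[c:16]([n:12]c2SCCn21)-[c:14]1[c:18]([CH3:11])sc([cH:15]1)C`, molecule B, in which C16-C14 joins an imidazole ring to a thiophene ring.
B: Next to the axis of molecule B, C18 bears a methyl group, C15 bears a hydrogen, C19 bears an alkene or imine carbon and N12 is bare.
A: What is alike at the moving part in these drawings?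
B: In each the step is a turn about the bond between two aromatic rings, by way of the flat form.
A: And the difference there lies in the atoms at the bond: the axis leaves ring nitrogen N2 for a benzene carbon in molecule A, and ring carbon C16 for a thiophene carbon in molecule B.
B: OrbMol v2 (a neural network potential) gave the coordinates and energies.
A: Which atoms meet in molecule A as the rings pass?
B: In the flat form of molecule A C4 lines up with C5, and N10 with C3. The torsion angle C4-N2-C9-C3 of molecule A measures -179° in the transition state.
A: How far do its rings turn?
B: The twist of one ring against the other of molecule A is about 65° in the form it leaves, 1° at the saddle point and about 60° in the form it reaches. A turn about C4-C7 of molecule A comes with the motion.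
A: Which contacts appear on its edges?
B: On the edge where C4 of molecule A faces C5, the closest contact at the transition state is C7···H5 at 2.26 Å. Where N10 of molecule A passes C3, N10···H1 closes to 2.45 Å at the transition state.
A: And the bond and its angle?
B: N2-C9 of molecule A is 1.43 Å in the form it leaves, 1.44 Å in the transition state and 1.43 Å in the form it reaches. In the form it leaves the angle N2-C9-C3 of molecule A is 119°, at the transition state 122°, in the form it reaches 119°.
A: Now the energy.
B: Gas-phase electronic energy is meant, counted from the starting minimum.
A: The passage costs a barrier of 9.2 kcal/mol for molecule A.
B: One starting conformer of each molecule was followed.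
A: The end minus the start of molecule A comes to 0.4 kcal/mol, and the two count as level.
B: Turn to molecule B: which atoms meet there?
A: At the transition state C19 of molecule B faces C15 and N12 faces C18. The torsion angle C19-C16-C14-C18 of molecule B measures 178° at the saddle.
B: How far do its rings turn?
A: The twist about C16-C14 of molecule B is about 40° in the form it leaves, 2° at the transition state and about 40° in the form it reaches.
B: Which contacts appear on its edges?
A: On the edge where C19 of molecule B faces C15, the closest contact at the saddle point is H17···H15 at 1.87 Å. Where N12 of molecule B passes C18, N12···H11 closes to 2.64 Å in the transition structure.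
B: And its bond and angle?
A: In the form it leaves C16-C14 of molecule B is 1.46 Å, at the saddle point 1.47 Å, in the form it reaches 1.47 Å. The angle C16-C14-C18 of molecule B moves from 124° through 123° in the transition state to 124°.
B: What does its passage cost?
A: Its path crosses a saddle point 2.9 kcal/mol above the start for molecule B. The end of molecule B lies at 0.0 kcal/mol against the start, which counts as level.
B: The potential imitates ωB97M-V in def2-TZVPD.
A: Both paths start from the forms just described and end in forms drawn alike.
B: A single saddle point was computed in each molecule, and more may exist.
A: Now set the two paths side by side.
B: Molecule A has the higher barrier, 6.3 kcal/mol above that of molecule B.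
A: Beyond the axis, molecule A carries an amide chain ending in a cyclopropane ring, and molecule B carries a guanidine-bearing imine chain and a fused ring holding sulfur.
B: These are different molecules, so a gap in barrier need not come from the axis alone.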